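`[RhH2+:3]<-1<-2(<-[P:4](CCC[P:5]2(c2ccccc2)c2ccccc2)(c2ccccc2)c2ccccc2)(<-[CH2:6]=[CH:1]1c1c(c(n(C)nc1C1CCCCC1)=O)N)<-[OH]C`

The pyridazinone ring on C1, with its amino, methyl and cyclohexyl groups, comes through this step untouched, and the second hydride stays on Rh3. Here is the step: `[RhH2+:3]<-1<-2(<-[P:4](CCC[P:5]2(c2ccccc2)c2ccccc2)(c2ccccc2)c2ccccc2)(<-[CH2:6]=[CH:1]1c1c(c(n(C)nc1C1CCCCC1)=O)N)<-[OH]C>>[RhH+:3]<-1(<-[OH]C)(<-[P:4](CCC[P:5]1(c1ccccc1)c1ccccc1)(c1ccccc1)c1ccccc1)[C@H:1](c1c(c(n(C)nc1C1CCCCC1)=O)N)[CH3:6]`

In kind, the step is an insertion of an alkene into one rhodium-hydrogen bond of a cationic dihydride. Arrows in the drawing mark ligand atoms that lend electrons to the metal, and arrows from neighbouring carbons stand for one side-on hold. The source of the energies and geometries is a neural network potential named OrbMol v2. The ligands on Rh3 at the start include bis(diphenylphosphino)propane and methanol. P4 and P5 each carry a pair of phenyl groups, and Rh3 also holds H3 and the vinyl unit C1-C6, where C1 bears the ring and C6 is the terminal carbon. At the start the alkene is already lined up with the bond from Rh3 to H3. This is one step of the cycle, from a complex taken as formed. Forms with the ligands rearranged were not computed.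

Having seen a note on the starting form, the drawing and the kind of step, and no number, the forecaster took the metal for an electron-poor centre that held the alkene only moderately. It pictured a short slide of H3 from the metal onto C6, and that pointed it to a low barrier. Delivery to the terminal carbon left the metal on C1, a secondary position, and it reasoned that the electron-rich ring beside C1 could donate to the new metal-carbon bond and offset the cost of crowding. In its view the phenyl groups and ring substituents added some strain, while the methanol stayed on as a weak donor that let the complex shift geometry. It judged that insertions into cationic dihydrides tended to have small barriers, and it allowed for some reorganisation. It weighed the new sigma bonds against the lost metal-hydrogen and alkene pi bonds, set the unsaturated alkyl hydride product against that gain, and settled on moderate exothermicity, with the metal-hydrogen bond only slightly stretched at the saddle point.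

Here is what the calculation found. OrbMol v2 was fitted to ωB97M-V/def2-TZVPD, and a small network taught at that level on like steps corrected its electronic energies. Zero-point energy is left out of the electronic energies, and a hydrogen moves in this step. The whole is a cation with one charge, computed without a counterion. The measure is gas-phase electronic energy, from the starting minimum. The computation returns a 3.3 kcal/mol barrier. The barrier rests on one initial conformer. On the barrier the forecaster said 7.0 kcal/mol, which is 3.7 kcal/mol too high. The end lies 3.5 kcal/mol below the start. For end minus start the forecast came to -9.0 kcal/mol, 5.5 kcal/mol too low.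

Now the geometry, starting with the hydrogen in motion. C6-H3 forms, and Rh3-H3 and Rh3-C6 pass into an agostic contact. At the start Rh3-H3 is 1.57 Å, at the transition state 1.62 Å, at the end 1.88 Å. The guess of 1.68 Å for Rh3-H3 at the saddle proved 0.06 Å too long. C6-H3 is 1.17 Å at the end. The saddle-point length of C6-H3 is left out, as the method fixes it less well. At the end C6 is a methyl carbon and C1 is a secondary carbon on Rh3, with the ring still attached. It is not drawn, but at the end H3 and C6 are still held by Rh3, an agostic contact. Rh3-C6 reads 2.25 Å at the transition state, against 2.28 Å at the start and 2.35 Å at the end. At the saddle point Rh3-C1 is 2.17 Å, at the end 2.06 Å. C1-C6 passes from 1.38 Å at the start to 1.42 Å in the transition structure and to 1.50 Å at the end. The phosphorus contacts on Rh3 come last. At the saddle point Rh3-P4 comes to 2.35 Å; it is 2.41 Å at the start and 2.25 Å at the end. Rh3-P5 moves from 2.28 Å at the start to 2.32 Å in the transition structure and to 2.37 Å at the end.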